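Look at the bonds to be made and broken in `C[C:8]1(C)N[C:7](N)=[N:4][C:5]1=O>>C[C:8]1(C)N[C:7]1(N)[N:4]=[C:5]=O`: C8-C7 forms and C8-C5 breaks. A class here gathers steps in which the same bonds change; in this step a carbon-carbon bond forms, a carbon-carbon bond breaks, a carbon-nitrogen single bond becomes a double bond and a carbon-nitrogen double bond becomes a single bond; its fellow members are steps that start from one molecule, from two public data sets, recomputed here. For the class it counts which bonds change and which of them share an atom, nothing else in the molecule; no member has more than 10 non-hydrogen atoms. What molecule do you start from? It is a five-membered ring of C8, C5, N4, C7 and one further nitrogen, which carries a hydrogen and links C7 to C8. What sits on the reacting atoms? C8 bears two methyl groups and is bonded to C5 and to the ring nitrogen. C5 is a carbonyl carbon, with its oxygen outside the ring, and it is singly bonded to N4. N4 carries no hydrogen and is doubly bonded to C7, and C7 bears an amino group as well as the ring nitrogen. And the two bonds between carbon and N4? C5-N4 rises to a double bond, and C7-N4 drops to a single bond. What do you have at the saddle point? There the reacting atoms C8, C7, N4 and C5 form a ring of four atoms. What is new in the product? You have a three-membered ring of C8, C7 and the nitrogen, and C7 bears, beside its amino group, an isocyanate group in which N4 is doubly bonded to C5. The two barriers are taken from the minimum at the reactant end of the path; one level serves throughout, B3LYP-D3(BJ)/def2-SVP, for geometries and harmonic frequencies too; free energies are for an ideal gas at 1 atm, 298.15 K; in this class one molecule passes through the saddle point. The Gibbs free energy of activation is the electronic barrier plus the changes in zero-point energy and thermal enthalpy, plus the entropy term, which is minus the temperature times the change in entropy. This step's barrier goes from 79.3 kcal/mol in electronic energy to 74.9 kcal/mol in free energy: by -4.4 kcal/mol. The entropy term alone comes to -1.3 kcal/mol: a single molecule keeps its translation and nearly all its rotation on the way to the saddle point. 139 steps of the class are counted: their median correction is -2.2 kcal/mol, and four of five run from -4.0 kcal/mol to -0.6 kcal/mol; this step's correction lies under that range. A margin of 1.8 kcal/mol around the electronic barrier less 2.2 kcal/mol took in at least four in five of these steps: keep it for a further step. The rule's answer for this step is 77.1 kcal/mol, the calculated barrier 74.9 kcal/mol; they part by 2.2 kcal/mol: outside the margin.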